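Start with what hangs on the ring in `O=[S:5]1(=O)[CH2:9][CH:8]=[CH:4][C@@H:7]1c1cccc(F)c1`. It is a five-membered ring made of S5, C7, C4, C8 and C9. Sulfur carries two oxygens and sits between the two carbons that have to let go of it. C7 bears one hydrogen and a fluorophenyl ring, with the fluorine at the meta position, and it is a stereocentre as drawn. C9 is a plain methylene end with two hydrogens. Between these two carbons stand C4 and C8, each with one hydrogen, joined by the ring's carbon-carbon double bond.

Both paths start from this one molecule, and both lose sulfur dioxide. For the Z-alkene path the labelled change is `O=[S:5]1(=O)[CH2:9][CH:8]=[CH:4][C@@H:7]1c1cccc(F)c1>>O=[S:5]=O.Fc1cccc(/[CH:7]=[CH:4]\[CH:8]=[CH2:9])c1`. The bond list is the same on the two paths: C9-S5 breaks, C7-S5 breaks, C8-C4 drops to a single bond, and C4-C7 and C9-C8 each rise to a double bond. One path gives the Z-alkene `[CH2:9]=[CH:8]/[CH:4]=[CH:7]\c1cccc(F)c1`, the other the E-alkene `[CH2:9]=[CH:8]/[CH:4]=[CH:7]/c1cccc(F)c1`. The two dienes differ only at C4-C7: the aryl ring and the vinyl group stand on the same side of that double bond in the Z-alkene and on opposite sides in the E-alkene.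

The forecaster reasoned, mistakenly, that the two carbon ends would turn in the same sense as the ring opens; in thermal loss of sulfur dioxide from such a ring they turn in opposite senses (disrotatory). It reasoned that the aryl ring on C7 would then have to swing outward or inward. Outward turning should give the E-alkene, and inward turning should give the Z-alkene. The forecaster pictured the inward-turning ring coming up against a hydrogen on C9 and, mistakenly, the hydrogen on C4, which that ring in fact turns away from. It argued that the outward path would let the aryl ring begin conjugating with the new C4-C7 double bond, and that the inward path would twist the ring out of that conjugation. The forecaster judged that the meta fluorine would play no real part in the choice. The forecaster expected that the E-alkene path would have the lower barrier, and it guessed a size for the gap between the two.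

Barriers are counted from the reactant at its lowest located minimum; unless something else is named they are given in electronic energy, in the gas phase, at ωB97M-V/def2-TZVP//B3LYP-D3(BJ)/def2-SVP. On the order of the two paths: the blind forecast that the E-alkene path would have the lower barrier holds: the barrier in electronic energy above the reactant at its lowest located minimum at ωB97M-V/def2-TZVP//B3LYP-D3(BJ)/def2-SVP in the gas phase on the E-alkene path, 29.4 kcal/mol, is lower than that on the Z-alkene path, 34.7 kcal/mol. The blind forecast of 3.0 kcal/mol for the gap by which the E-alkene path would lie below the other, both barriers taken in electronic energy above the reactant at its lowest located minimum at ωB97M-V/def2-TZVP//B3LYP-D3(BJ)/def2-SVP in the gas phase, came out 2.3 kcal/mol too small.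

In the calculation, the barrier in electronic energy above the reactant at its lowest located minimum at ωB97M-V/def2-TZVP//B3LYP-D3(BJ)/def2-SVP in the gas phase of the E-alkene path lies 5.3 kcal/mol below that of the Z-alkene path. The E-alkene path is favoured over the Z-alkene path, of the paths computed.

What do the two saddle points look like? The bond orders are of Wiberg's kind, in the IAO basis and the charges are IAO charges, at B3LYP-D3(BJ)/def2-SVP. The transition state is central in both paths. Looking at the two bonds to sulfur and at the carbons C7 and C9, the two paths are about the same in the mean share of their change in bond order that the two breaking bonds have made, the charge on C9, the charge on C7 and the synchronicity, all at the transition state.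

Sulfur is the atom that both carbons are leaving. For that atom in the optimised structures, the charge on S5 at the E-alkene transition state, 1.52 e, is more positive than that at the Z-alkene transition state, 1.49 e.

Both paths end in sulfur dioxide plus a diene, and the two dienes are the Z-alkene and the E-alkene. Computed for these end points, the reaction energy in electronic energy between the separate, relaxed molecules of the two sides at ωB97M-V/def2-TZVP//B3LYP-D3(BJ)/def2-SVP in the gas phase on the E-alkene path, 13.4 kcal/mol, is lower than that on the Z-alkene path, 15.9 kcal/mol.

The energies from the geometry optimisation itself give one more comparison: the barrier in electronic energy above the reactant at its lowest located minimum at B3LYP-D3(BJ)/def2-SVP in the gas phase on the Z-alkene path, 19.2 kcal/mol, is higher than that on the E-alkene path, 15.7 kcal/mol.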